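`O=[C:9]1[C@H:6]2[C@H](c3c(F)c(F)c(F)c(F)c3F)C[C@H:4]([CH:8]=[CH:3]2)[O:7]1`

Bonds to track: C6-C9 and C4-O7, in `O=[C:9]1[C@H:6]2[C@H](c3c(F)c(F)c(F)c(F)c3F)C[C@H:4]([CH:8]=[CH:3]2)[O:7]1>>O=[C:9]=[O:7].Fc1c(F)c(F)c([C@@H]2C[CH:4]=[CH:8][CH:3]=[CH:6]2)c(F)c1F`. The step drawn here, read from left to right, is a retro-Diels-Alder loss of carbon dioxide from the bicyclic adduct of a 2-pyrone and an alkene.

Left side, one molecule: a bicycle with C4 and C6 as its two bridgehead carbons, each carrying one hydrogen. Three two-atom bridges join them. One bridge is the cyclic ester unit: C9, with its carbonyl oxygen, is bonded to C6, and the ring oxygen O7 is bonded to C4, with C9 and O7 bonded to each other. Another bridge is the double bond between C3 and C8, with C3 bonded to C6 and C8 bonded to C4. The remaining bridge is a saturated pair of carbons: a methylene on C4, and on C6 a carbon bearing one hydrogen and a pentafluorophenyl group.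

Right side, two molecules: carbon dioxide and a cyclohexadiene, whose six-membered carbon ring carries the pentafluorophenyl group. C6-C9 breaks and C4-O7 breaks, and the ester bridge becomes carbon dioxide. Between the labelled atoms, the product side shows no new connection; the new bonding is all in bond multiplicity. O7-C9 rises to a double bond, giving C9 two double bonds to oxygen. C6-C3 rises to a double bond, C8-C4 rises to a double bond, and C3-C8 drops to a single bond. The diene runs along C4, C8, C3 and C6, with the methylene bonded to C4 and the pentafluorophenyl-bearing carbon bonded to C6.

The two levels differ in how the energy is computed, not in the structures: the geometries are those of B3LYP-D3(BJ)/def2-SVP; the energies are electronic, in the gas phase; by reaction energy is meant the difference between the separate, relaxed molecules of the two sides. This step's reaction energy reads -5.4 kcal/mol at M06-2X/def2-TZVP and -3.9 kcal/mol at ωB97M-V/def2-TZVP, a shift of +1.5 kcal/mol. For this class (384 counted steps), the same change of level shifts the reaction energy by +1.8 kcal/mol in the median, by +1.4 kcal/mol to +2.4 kcal/mol in eight of ten; among those counted, this step lies inside that span. For a further step of this class, add 1.8 kcal/mol to the value at M06-2X/def2-TZVP, and the result estimates that step's reaction energy at ωB97M-V/def2-TZVP, usually to within 0.6 kcal/mol (how far that span reaches from its median); what the margin covers is the shift's spread among the counted steps, not the error of either level. This step by the rule: -5.4 kcal/mol plus 1.8 kcal/mol comes to -3.6 kcal/mol, against -3.9 kcal/mol at ωB97M-V/def2-TZVP; the two values lie 0.3 kcal/mol apart, inside the margin.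

How often such an estimate holds was counted on some computed cases of the class; for further cases it may hold less often.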